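Start with the groups that sit on or next to the reacting atoms, and read them off this reaction: `FC(F)[C:9]#[N+:2][S-:4].FC(F)(F)Oc1ccc([C:1]#[N:3])cc1>>FC(F)[c:9]1[n:2][s:4][c:1](-c2ccc(OC(F)(F)F)cc2)[n:3]1`. As drawn, from left to right, this step is a 1,3-dipolar cycloaddition of a nitrile sulfide to a nitrile.

What do you have on the left? The nitrile sulfide is a short chain of three reacting atoms, C9, N2 and S4. C9 carries a difluoromethyl group, a carbon with two fluorines and one hydrogen, and it is joined to N2 by a triple bond. N2 bears the formal positive charge. S4 stands at the end of the chain, bears the formal negative charge and has N2 as its one neighbour.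

And the partner? It is a nitrile too: C1 is joined to N3 by a triple bond and carries a benzene ring, and that ring has a trifluoromethoxy group at the position opposite C1. N3 stands at the end of this molecule, with C1 as its one neighbour.

Which atoms meet? Read the labels across the arrow. Two bonds form, C9-N3 and S4-C1, so each end of the three-atom chain takes one atom of the cyano group. What of the triple bonds? C9-N2 and N3-C1 are triple on the left, and neither stays triple on the right.

The product is new in its five-membered ring of one sulfur, two nitrogens and two carbons, and the formal charges are gone. C9 bears the difluoromethyl group in that ring, and C1 bears the benzene ring with its trifluoromethoxy group.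

On geometries from B3LYP-D3(BJ)/def2-SVP throughout: electronic energies in the gas phase, with barriers from the separated molecules. 2.1 kcal/mol at B3LYP-D3(BJ)/def2-SVP, 6.0 kcal/mol at ωB97M-V/def2-TZVP: this step's barrier moves by +3.9 kcal/mol between the two. Eight of ten of the 32 steps of its class computed alike show a move between +2.9 kcal/mol and +4.1 kcal/mol, with a median of +3.6 kcal/mol: this step lies inside that span. What to allow for on a next step of this class computed alike: 0.7 kcal/mol around the barrier at B3LYP-D3(BJ)/def2-SVP with the class's median added, as in eight of ten or more of these steps. This step's own sum, 5.7 kcal/mol, misses its barrier at ωB97M-V/def2-TZVP by 0.3 kcal/mol: within the allowance; taken as it is, the barrier at B3LYP-D3(BJ)/def2-SVP misses that at ωB97M-V/def2-TZVP by 3.9 kcal/mol; this step is one of the 32 steps counted.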